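A sceptic starts with what is drawn: `C[C:6]1(C)[CH2:4][N:8](c2ccc([N+](=O)[O-])cc2)[C:7]1=O>>C[C:6](C)=[CH2:4].O=[N+]([O-])c1ccc([N:8]=[C:7]=O)cc1`. C6 carries two methyl groups, and C4 is a methylene carbon bonded to it. C7 carries the carbonyl oxygen. N8 carries a benzene ring with a nitro group para to the nitrogen. The reactant holds a four-membered ring. C6-C7 breaks and C4-N8 breaks; C6-C4 rises to a double bond and N8-C7 rises to a double bond. The step drawn here, read from left to right, is a [2+2] cycloreversion of a beta-lactam to an alkene and an isocyanate.

Now the questions. How high is the barrier of this step, and what exactly does that number count? Which kind of energy is meant, from which zero, at which level? How far does the figure move when each of these choices changes? What follows is electronic energy at ωB97M-V/def2-TZVP on geometries from B3LYP-D3(BJ)/def2-SVP in the gas phase, with each barrier counted from the reactant at its lowest located minimum, wherever nothing else is named. This step has a barrier of 59.7 kcal/mol above the reactant at its lowest located minimum, in electronic energy at ωB97M-V/def2-TZVP//B3LYP-D3(BJ)/def2-SVP in the gas phase.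

Is bare electronic energy the right thing to quote? That question needs each kind in turn. Zero-point energy comes in, and the step has a barrier of 56.5 kcal/mol above the reactant at its lowest located minimum, in electronic energy with zero-point energy at ωB97M-V/def2-TZVP//B3LYP-D3(BJ)/def2-SVP in the gas phase. Enthalpy comes next, with a barrier of 56.9 kcal/mol above the reactant at its lowest located minimum, in enthalpy at ωB97M-V/def2-TZVP//B3LYP-D3(BJ)/def2-SVP in the gas phase. Free energy brings choices of its own, and the harmonic treatment offers a barrier of 55.4 kcal/mol above the reactant at its lowest located minimum, in free energy (harmonic, 1 atm) at ωB97M-V/def2-TZVP//B3LYP-D3(BJ)/def2-SVP in the gas phase. What happens when the low modes get their own treatment? The calculation arrives at a barrier of 56.0 kcal/mol above the reactant at its lowest located minimum, in free energy (low modes after Grimme, 1 atm) at ωB97M-V/def2-TZVP//B3LYP-D3(BJ)/def2-SVP in the gas phase. One question of kind remains, the standard state. The standard state of a free energy of a dissolved species is the reference concentration to which that energy is referred. On that reference the harmonic treatment offers a barrier of 55.4 kcal/mol above the reactant at its lowest located minimum, in free energy (harmonic, 1 M) at ωB97M-V/def2-TZVP//B3LYP-D3(BJ)/def2-SVP in the gas phase. The low-mode treatment offers a barrier of 56.0 kcal/mol above the reactant at its lowest located minimum, in free energy (low modes after Grimme, 1 M) at ωB97M-V/def2-TZVP//B3LYP-D3(BJ)/def2-SVP in the gas phase.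

What of the level? Keep the geometries and exchange only the method. One set of structures, the saddle point and the minima on both sides as optimised at B3LYP-D3(BJ)/def2-SVP, gives a barrier in electronic energy above the reactant at its lowest located minimum in the gas phase of 56.8 kcal/mol at B3LYP-D3(BJ)/def2-SVP, 54.4 kcal/mol at B3LYP-D3(BJ)/6-31G(d), 61.2 kcal/mol at M06-2X/6-31G(d), 63.3 kcal/mol at PBE0-D3(BJ)/def2-SVP and 59.7 kcal/mol at ωB97M-V/def2-TZVP. How far does each exchange move the barrier? One at a time, from B3LYP-D3(BJ)/def2-SVP to B3LYP-D3(BJ)/6-31G(d)//B3LYP-D3(BJ)/def2-SVP the barrier, counted from the reactant at its lowest located minimum, falls by 2.4 kcal/mol; both barriers are in electronic energy in the gas phase. In the same comparison, from B3LYP-D3(BJ)/def2-SVP to M06-2X/6-31G(d)//B3LYP-D3(BJ)/def2-SVP the barrier, counted from the reactant at its lowest located minimum, rises by 4.4 kcal/mol; both barriers are in electronic energy in the gas phase. Likewise, from B3LYP-D3(BJ)/def2-SVP to PBE0-D3(BJ)/def2-SVP//B3LYP-D3(BJ)/def2-SVP the barrier, counted from the reactant at its lowest located minimum, rises by 6.5 kcal/mol; both barriers are in electronic energy in the gas phase.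

Where does the step lead? The path has a reaction energy of 14.5 kcal/mol between the minima at the two ends of the path, in electronic energy at B3LYP-D3(BJ)/def2-SVP in the gas phase. The path shows a reaction energy of 15.9 kcal/mol between the minima at the two ends of the path, in electronic energy at ωB97M-V/def2-TZVP//B3LYP-D3(BJ)/def2-SVP in the gas phase.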